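`CC(C)/[CH:8]=[S+:1]/[O-:9].C1CC1[CH:2]=[CH2:5]>>CC(C)[C@@H:8]1[S:1][O:9][C@H:2](C2CC2)[CH2:5]1`

`CC(C)/[CH:8]=[S+:1]/[O-:9].CC(C)O[CH:2]=[CH2:5]>>CC(C)O[C@H:2]1[O:9][S:1][C@@H:8](C(C)C)[CH2:5]1`

Taken from left to right as drawn, the one reaction is a 1,3-dipolar cycloaddition of a sulfine (a thiocarbonyl oxide) to an alkene and so is the other.

Note to self: one thing differs between the two drawings, the group on C2, which is a cyclopropyl ring in the cyclopropyl member and an isopropoxy group in the isopropoxy member. Left-hand side, both members: two molecules. One is the sulfine, with the double bond C8-S1, a formal plus on S1 and a formal minus on O9. The other is the alkene, with the double bond C5-C2 and C5 as its methylene end. Right-hand side, both members: one uncharged molecule, with a five-membered ring running C8, S1, O9, C2, C5 and back to C8. Two bonds form, C8-C5 and O9-C2. C8-S1 drops to a single bond, and so does C5-C2. The formal charges on S1 and O9 are gone. The changed group sits directly on C2, an atom whose bonds change, on both sides of the arrow. On the left C2 is an alkene carbon; on the right it is a ring carbon bonded to O9. The cyclopropyl ring is attached to C2 through one of its carbons. The isopropoxy group is attached through its oxygen, which puts that oxygen next to C2 and the group's isopropyl carbons further off.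

Neither the kind of energy nor the medium changes: each number is an electronic reaction energy in the gas phase; the structures of reactants and products were optimised once, at B3LYP-D3(BJ)/def2-SVP, and both levels use them; right-hand side less left-hand side, taken between the separate, relaxed molecules of the two sides: that is either member's reaction energy; lower means further towards the negative; at 1.0 kcal/mol or less apart, two reaction energies are too close to call. The cyclopropyl member's reaction energy at M06-2X/def2-TZVP amounts to -38.0 kcal/mol, the isopropoxy member's to -40.8 kcal/mol, so that the isopropoxy member lies 2.8 kcal/mol lower. At ωB97M-V/def2-TZVP the reaction energy of the cyclopropyl member is -37.3 kcal/mol and that of the isopropoxy member -40.7 kcal/mol, so that the isopropoxy member lies 3.4 kcal/mol lower. The difference, the isopropoxy member's reaction energy less the cyclopropyl member's, is itself a reaction energy: that of a formal exchange, the isopropoxy member's reaction run forwards and the cyclopropyl member's run backwards. The step from M06-2X/def2-TZVP to ωB97M-V/def2-TZVP changes the reaction energy of the cyclopropyl member by +0.7 kcal/mol and that of the isopropoxy member by +0.1 kcal/mol; the difference reads -2.8 kcal/mol at M06-2X/def2-TZVP and -3.4 kcal/mol at ωB97M-V/def2-TZVP and so changes by 0.6 kcal/mol. Within the class (480 counted pairs from 376 reactions), the median sizes are 0.6 kcal/mol for the shift of a reaction energy and 0.3 kcal/mol for the change of a difference; in eight pairs out of ten the change stays at 0.7 kcal/mol or less; 354 pairs can be ranked at M06-2X/def2-TZVP, and at ωB97M-V/def2-TZVP the ranking is unchanged in 334, reversed in none and lost, as too close, in 20; that count includes this pair. Given a further pair from this class, the difference at M06-2X/def2-TZVP is kept as the estimate at ωB97M-V/def2-TZVP, with 0.7 kcal/mol either way covering eight cases out of ten; the ranking is kept in 334 of 354 ranked pairs; one reaction energy alone shifts by 0.6 kcal/mol in the median, at least double the 0.3 kcal/mol of a difference; agreement between the two settings is counted; the accuracy of either level is a separate matter. In this pair the difference changes by 0.6 kcal/mol, within the rule's 0.7 kcal/mol; at M06-2X/def2-TZVP as at ωB97M-V/def2-TZVP, the lower reaction energy belongs to the isopropoxy member.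

How often such an estimate holds was counted on some computed cases of the class; for further cases it may hold less often.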